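`[CH3:3][OH:5].CC(C)/[CH:9]=[N:4]/C>>[CH2:3]=[O:5].CC(C)[CH2:9][NH:4]C`

`[CH3:3][OH:5].COC(=O)c1ccc(/[CH:9]=[N:4]/C)cc1>>[CH2:3]=[O:5].COC(=O)c1ccc([CH2:9][NH:4]C)cc1`

Each of the two reactions drawn here, read from left to right, is an uncatalysed transfer of two hydrogens from an alcohol to an imine.

The single change between the two structures is the group on C9: the isopropyl member carries an isopropyl group there, and the 4-(methoxycarbonyl)phenyl member carries a benzene ring with a methyl ester group para to C9. C9 is itself a reacting atom, so the varied group stands directly on an atom that gains a bond. The ester group sits on the ring, away from the reacting atoms. In both members the alcohol is methanol, whose carbon C3 bears H3 and whose oxygen O5 bears H5. The other partner is an imine in each case, with C9 double-bonded to N4, one hydrogen on C9 and a methyl group on N4. The drawn changes are the same for both reactions. H3-C9 and H5-N4 form, while H3-C3 and O5-H5 break. C3-O5 rises to a double bond, and C9-N4 drops to a single bond. H3 thus passes from carbon to carbon, and H5 passes from oxygen to nitrogen. Both reactions give formaldehyde, made up of C3 and O5 with their two remaining hydrogens. The second product of each is a secondary amine in which N4 bears the former H5, a methyl group and C9. C9 is now a methylene carbon that holds the former H3, its original hydrogen and the varied group.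

Both kinds of energy rest on the geometries computed at B3LYP-D3(BJ)/def2-SVP, and the harmonic frequencies are computed there too; at 1.0 kcal/mol or less a gap counts as too close to call; either member's barrier starts from the separated molecules; the barriers are given at B3LYP-D3(BJ)/def2-SVP, in the gas phase, all of them; a free energy here means 298.15 K and an ideal gas at 1 atm for every molecule; from two separated molecules a barrier in free energy also counts the free motion that is lost when the two move as one at the saddle point, which the electronic energy leaves out.

The barriers in electronic energy are 19.3 kcal/mol for the isopropyl member and 21.1 kcal/mol for the 4-(methoxycarbonyl)phenyl member; between the two lies a gap of 1.8 kcal/mol, the isopropyl member being the lower.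

The isopropyl member comes to a barrier of 30.0 kcal/mol in free energy, the 4-(methoxycarbonyl)phenyl member to one of 31.0 kcal/mol; with 1.0 kcal/mol between the two, the barriers are too close to call.

The isopropyl member's barrier moves by +10.7 kcal/mol from electronic energy to free energy, the 4-(methoxycarbonyl)phenyl member's by +9.9 kcal/mol; the 4-(methoxycarbonyl)phenyl member's barrier less the isopropyl member's makes a gap of +1.8 kcal/mol before the change and of +1.0 kcal/mol after, a move of 0.8 kcal/mol.

Taking the counted pairs of the class together, 192 pairs of 189 reactions, a gap moves by 0.4 kcal/mol in the median where a barrier moves by 10.4 kcal/mol (sizes alone), and by 1.0 kcal/mol or less in eight pairs of ten; taken over the 103 pairs whose gap is called in electronic energy: the same order in free energy in 88, the other order in none, too close to call in 15; this pair is among those counted.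

Turning to a further pair of the class, the gap in free energy is estimated as the gap in electronic energy, plus or minus 1.0 kcal/mol in eight cases of ten; the barriers themselves move at least twice as far: 10.4 kcal/mol in the median against 0.4 kcal/mol; these numbers are on the change of the kind of energy alone, not on how true the harmonic treatment is.

For this pair the gap's move is 0.8 kcal/mol: within the 1.0 kcal/mol that covers eight cases of ten; the order of the two is called in electronic energy and too close to call in free energy.

How often such an estimate holds was counted on some computed cases of the class; for further cases it may hold less often.

On the same geometries the more reliable ωB97M-V/def2-TZVP gives electronic barriers of 29.5 kcal/mol for the isopropyl member and 31.3 kcal/mol for the 4-(methoxycarbonyl)phenyl member.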